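A: What does this pair of molecules do when they meet, and how high is the barrier for it?

B: Let us begin with the groups, one partner at a time. The first partner is `C/[N+:5]([O-:3])=[CH:2]/c1ccccc1Cl`. Its centre is the chain C2, N5, O3: C2 is joined to N5 by a double bond, and N5 is joined to O3 by a single bond. N5 carries a formal positive charge and O3 a formal negative charge. N5 also bears a methyl group. C2 bears one hydrogen and a chlorophenyl ring, its chlorine on the ring carbon next to the point of attachment. The second partner is `FC(F)(F)[C:4]#[CH:7]`. Its triple bond joins C4 and C7. C4 bears the trifluoromethyl group, and C7 bears one hydrogen. So the two ends of the triple bond carry different groups, and the two ends of the chain are different atoms as well. That leaves the question of which end meets which, and the product as drawn settles it: `C[N:5]1[O:3][C:4](C(F)(F)F)=[CH:7][C@H:2]1c1ccccc1Cl`.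

Read around the ring of the product: N5, O3, C4, C7, C2 and back to N5, five atoms in all. O3 now holds C4, the carbon with the trifluoromethyl group, and C2 now holds C7, the carbon with the hydrogen. The new bonds are C2-C7 and O3-C4, so two bonds form. C2-N5 drops to a single bond, and C7-C4 drops to a double bond. N5-O3 is drawn as a single line on both sides. The formal charges on N5 and O3 are gone from the drawing, and C2 now carries four different groups. At the saddle point the reacting atoms form a ring of five atoms: C2, C7, C4, O3 and N5.

Each number in a solvent rests on single points at the gas-phase geometries, in electronic energy at B3LYP-D3(BJ)/def2-SVP, and is set against the gas phase; the barrier is counted from the complex of the two partners; up to 0.5 kcal/mol counts as about the same. The calculation gives this step a barrier of 13.6 kcal/mol in the gas phase. The conductor-like model raises the barrier by 1.1 kcal/mol in acetonitrile and raises it by 0.6 kcal/mol in toluene. SMD raises the barrier by 0.6 kcal/mol in acetonitrile and raises it by 0.3 kcal/mol in toluene: the second counts as about the same as in the gas phase. The conductor-like model and SMD lie within 0.5 kcal/mol of each other in the barrier, for each solvent. Charges are IAO charges. The labelled atoms are C2, N5 and O3 of the chlorophenyl partner and C4 and C7 of the alkyne, and at them C2-C7 and O3-C4 form, C2-N5 drops to a single bond and C7-C4 drops to a double bond. At the transition state the labelled atoms bear 0.22 e less charge, signs aside, than at the reactant end of the path. In every 100 steps computed alike whose labelled atoms bear over 0.10 e less charge, signs aside, at the transition state, acetonitrile in the conductor-like model lowers the barrier in 31, raises it in 33 and leaves it about the same in 36: this step belongs to the 33 with the higher barrier; in SMD acetonitrile raises this step's barrier.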